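What can be trusted before any calculation is the drawing itself: `[c:5]1c(nc(nc1SCSC1=C(N2[C@@H]([C@@H](NC(=O)/C(c3c(Cl)sc(n3)N)=N\O)C2=O)SC1)C(=O)O)N)OC[CH:2]=[CH2:4]>>N12C(C(O)=O)=C(CS[C@@H]2[C@@H](NC(=O)/C(=N\O)c2c(Cl)sc(n2)N)C1=O)SCSc1nc(N)nc2OC[C@H:2]([CH2:4])[c:5]21`. C5 is a carbon of the pyrimidine ring, drawn with an open valence and bearing no hydrogen. One of its ring neighbours carries the allyl group through an oxygen; the other carries a sulfur, the link to the large bicyclic part of the molecule. In the allyl group, C2 is the inner alkene carbon, joined to the methylene next to that oxygen, and C4 is the terminal carbon. The step is an attack of an aryl radical on an allyl group that closes a five-membered ring. One bond has to form, C2-C5, and none has to break. C4-C2 becomes single. The new ring runs through C5, C2, the methylene carbon, the oxygen and the pyrimidine carbon that bears it. In the product, C4 is a methylene end on C2 and carries the open valence.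

Three things remain unknown from the drawing. How close do C2 and C5 stand at the saddle point? How much has the alkene bond stretched there? And what does the step cost? For the first, the calculation yields a C2-C5 length of 2.36 Å in the transition structure, beside C2-C5 at 1.51 Å at the product end. For the second, the bond between the two alkene carbons shows C4-C2 at 1.32 Å at the start of the path, a C4-C2 distance of 1.34 Å in the transition structure and a C4-C2 distance of 1.48 Å at the path's product end.

Now the energies, where the terms must be plain: barriers start from the minimum at the start of the path, as gas-phase electronic energy. The source of both geometries and energies is a neural network potential named OrbMol v2. Closing the ring meets a barrier that comes to 2.0 kcal/mol. What is the balance of the whole step? The computation finds a reaction energy of -34.7 kcal/mol between the path's two minima. A single starting conformer lies behind the barrier. The potential was trained to match ωB97M-V in def2-TZVPD.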